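`COC(=O)[C@:2]12C[C@H](C(F)(F)C(F)(F)F)[C@H:9]([CH:4]=[CH:8]1)[O:6][C:5]2=O`

A methyl ester group sits on C2, one of the reacting atoms, and a pentafluoroethyl group sits on the ring carbon next to C9, another of them: `COC(=O)[C@:2]12C[C@H](C(F)(F)C(F)(F)F)[C@H:9]([CH:4]=[CH:8]1)[O:6][C:5]2=O>>COC(=O)[C:2]1=[CH:8][CH:4]=[CH:9][C@@H](C(F)(F)C(F)(F)F)C1.O=[C:5]=[O:6]`.

As drawn, from left to right, this step is a retro-Diels-Alder loss of carbon dioxide from the bicyclic adduct of a 2-pyrone and an alkene.

What stands on the left? One bicyclic lactone, with C2 and C9 as its bridgeheads. C5 and O6 make up the lactone bridge, and C5 carries the carbonyl oxygen. C8 and C4 make up a second bridge, joined by a double bond. The third bridge is saturated: a methylene carbon on C2 and the carbon with the pentafluoroethyl group on C9. C9 itself carries a hydrogen.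

What stands on the right? Two molecules. One is a six-membered carbocycle with two double bonds, `COC(=O)[C:2]1=[CH:8][CH:4]=[CH:9][C@@H](C(F)(F)C(F)(F)F)C1`, whose ring consists of C2, C8, C4, C9 and the two carbons of the saturated bridge. The other is carbon dioxide, `O=[C:5]=[O:6]`, made of C5, O6 and the carbonyl oxygen.

Which bonds are gone? Two bonds break, C2-C5 and C9-O6, and these are the two links that tied the lactone bridge to the bridgeheads.

Which bonds are new? No bond forms between atoms that were apart on the left. C2-C8 rises to a double bond, and so does C4-C9. C8-C4 drops to a single bond. O6-C5 rises to a double bond.

What sits at the new double bonds? The ester group stands on C2, at one end of the diene, and the pentafluoroethyl group stands on the ring carbon beside C9, at the other end.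

The class is one in which one molecule becomes two; the geometries, the harmonic frequencies and the energies all come from one level, B3LYP-D3(BJ)/def2-SVP in the gas phase; the two reaction energies told here are taken between the separate, relaxed molecules of the two sides, as the product side's energy less the reactant side's. This step has an electronic reaction energy of -9.1 kcal/mol; with zero-point energy it stands at -12.2 kcal/mol: a correction of -3.1 kcal/mol.

Every vibration keeps some energy even at absolute zero, its zero-point energy; one molecule ends as two, so some vibrations have turned into free motion, and the product side holds less zero-point energy. Over all 8,144 computed steps in which one molecule becomes two, whatever their class, none larger than 24 non-hydrogen atoms, the correction has a median of -3.8 kcal/mol, and four in five lie between -5.0 kcal/mol and -2.4 kcal/mol; for a step whose class is not counted, that gives: electronic reaction energy less 3.8 kcal/mol, margin 1.4 kcal/mol.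

For the 384 steps counted in this class alone the correction has a median of -3.6 kcal/mol and spans -3.8 kcal/mol to -3.1 kcal/mol in four cases of five; this step's own correction lies at the upper end of that range. Knowing the class sharpens the estimate: take 3.6 kcal/mol off the electronic reaction energy of a further step to reach the one with zero-point energy, margin 0.5 kcal/mol, as far as that range reaches from the median; neither margin says how accurate a reaction energy is at this level: each measures the spread of the correction.

For this step the coarser estimate is -12.9 kcal/mol, the computed value -12.2 kcal/mol: 0.7 kcal/mol away, inside the coarser rule's margin of 1.4 kcal/mol. Worked with the class's median, -9.1 kcal/mol less 3.6 kcal/mol comes to -12.7 kcal/mol, 0.5 kcal/mol from the computed -12.2 kcal/mol, inside the class's margin of 0.5 kcal/mol; on this step the class's rule is the closer of the two.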